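`[C-:1]#[O+:4].[H]/N=C\[C:5](=O)[N:3](N)O`

Notes to self on putting carbon monoxide into an amide bond, forecast before numbers. On seeing the structures, the forecaster thought of a direct insertion with no catalyst to help. It reasoned that the three bond events would therefore have to share one three-centred transition state. The forecaster pictured C1 sitting over the N3-C5 bond while that bond gives way.

What the drawings say: partner A is `[C-:1]#[O+:4]`, which bears C1 and O4, and partner B is `[H]/N=C\[C:5](=O)[N:3](N)O`, which bears N3 and C5. In the product `[H]/N=C\[C:5](=O)[C:1](=[O:4])[N:3](N)O` the carbon C1 stands between C5 and N3. That means C5-C1 forms, N3-C1 forms, and N3-C5 breaks. O4 stays on C1 throughout and lies outside the ring of C1, N3 and C5.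

Now the forecaster's route to its lengths. The forecaster reasoned that carbon monoxide would react through its carbon end, making contact with the acyl carbon C5 as a nucleophile. It thought that C5 should be open to this attack because of its own carbonyl group and the neighbouring imine carbon. N3 was thought to be a fair leaving group, and the forecaster argued that N3 would still have to hand its lone pair to C1 to close the new amide. From this the forecaster expected C5-C1 to look like a stretched single bond at the saddle point, and it expected N3-C1 to be somewhat longer than that.

For the barrier, the forecaster argued that the carbon-oxygen triple bond would have to be partly unmade and that the lone pair of C1 would have to serve two centres at once. It concluded that the climb should be costly. The forecaster judged that the amide would have to give up its delocalisation while the carbon-carbon bond should already be on its way, and it guessed a central transition state.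

On to the calculation, geometry before energy. The optimised saddle point has C5-C1 at 1.57 Å at the transition state. The forecast of 1.85 Å for C5-C1 was 0.28 Å too long. The other new bond comes out as N3-C1 at 1.85 Å. For this nitrogen-carbon contact, the forecast of 2.02 Å for N3-C1 was 0.17 Å too long. The old amide bond starts with N3-C5 at 1.36 Å at the reactant end of the path and is found as N3-C5 at 1.63 Å at the transition state.

A definition for later rereading: by bond order is meant the Wiberg bond order in the IAO basis, by charge the IAO charge, at B3LYP-D3(BJ)/def2-SVP. On that scale, C5-C1 stands at 88% of its change in bond order at the transition state, and N3-C1 stands at 35% of its change in bond order. For the bond that breaks, N3-C5 stands at 44% of its change in bond order. Over the set, the three forming and breaking bonds have made 56% of their change in bond order on average. Where that puts the saddle point on the path: the blind forecast that the transition state would be central holds: the transition state is central.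

Where the cost sits is the next question, and for that a convention: energies are given in electronic energy at ωB97M-V/def2-TZVP//B3LYP-D3(BJ)/def2-SVP in the gas phase, unless something else is named, and a barrier is counted from the complex of the two partners. Splitting the saddle point into its two pieces, the electronic distortion energy of partner A at B3LYP-D3(BJ)/def2-SVP in the gas phase, 0.6 kcal/mol, is smaller than that of partner B, 35.2 kcal/mol. Between them the calculation finds an electronic interaction energy of 13.3 kcal/mol between the two distorted partners at the transition state at B3LYP-D3(BJ)/def2-SVP in the gas phase. The end-to-end balance is a reaction energy in electronic energy between the minima at the two ends of the path at ωB97M-V/def2-TZVP//B3LYP-D3(BJ)/def2-SVP in the gas phase that comes to 6.9 kcal/mol. The height of the step itself is a barrier in electronic energy above the complex of the two partners at ωB97M-V/def2-TZVP//B3LYP-D3(BJ)/def2-SVP in the gas phase that comes to 58.4 kcal/mol. The blind forecast of 42.0 kcal/mol for the barrier in electronic energy above the complex of the two partners at ωB97M-V/def2-TZVP//B3LYP-D3(BJ)/def2-SVP in the gas phase was 16.4 kcal/mol too low.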